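The bonds to be made and broken in this step can be read from `C[C:3]1([CH3:4])C[C@@H:7]1[CH3:6]>>C[C:3](C[CH:7]=[CH2:6])=[CH2:4].[H][H]`: H6-H4 forms, while C6-H6, C4-H4 and C7-C3 break. Its class: steps of two public data sets, computed anew, in which bonds between the same elements form, break and change their order in the same pattern. The reactant, `[CH3:6][C@H:7]1C[C:3]1(C)[CH3:4]`, is a neutral cyclopropane with three methyl groups, and it holds only carbon and hydrogen. Its three-membered ring consists of C3, C7 and an unlabelled methylene carbon, which is bonded to both of them and has no bond on the list of changes. C3 is the quaternary ring carbon: it carries two methyl groups, the labelled C4 and an unlabelled one that has no bond on the list either. C7 is a ring carbon with one hydrogen and one methyl group, C6, and it is a stereocentre as drawn. H4 is one of the three hydrogens of the C4 methyl group, and H6 is one of the three hydrogens of the C6 methyl group. The two departing hydrogens therefore come from two different methyl groups, one on each end of the ring bond C7-C3, and they leave as one molecule, `[H][H]`. At the saddle point the reacting atoms form a ring of six atoms, running H4, H6, C6, C7, C3, C4. The other product, `[CH2:6]=[CH:7]C[C:3](=[CH2:4])C`, is an open-chain diene. C6-C7 rises to a double bond, and C3-C4 rises to a double bond. The former ring methylene carbon now links C3 and C7, so each of those two carbons is an alkene carbon. Geometries from B3LYP-D3(BJ)/def2-SVP; on them electronic energies in the gas phase, barriers from the minimum at the reactant end of the path. 68.8 kcal/mol at B3LYP/def2-SVP, 66.3 kcal/mol at B3LYP-D3(BJ)/def2-SVP: this step's barrier moves by -2.5 kcal/mol between the two. Among the 35 steps of its class computed alike the median move is -1.8 kcal/mol; between -2.5 kcal/mol and -1.2 kcal/mol lie eight of ten: this step lies at the lower edge of that span. Add the class's median to a barrier at B3LYP/def2-SVP: in eight of ten or more of these steps the sum lay within 0.7 kcal/mol of the barrier at B3LYP-D3(BJ)/def2-SVP; on a next step of the class allow for as much. For this step too the sum came within the allowance: 67.0 kcal/mol, 0.7 kcal/mol from its barrier at B3LYP-D3(BJ)/def2-SVP; taken as it is, the barrier at B3LYP/def2-SVP misses that at B3LYP-D3(BJ)/def2-SVP by 2.5 kcal/mol; this step is itself among the 35 steps counted.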